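`CCC[C:2]#[N+:3][S-:8].CCC[C:5]#[N:6]`

Let us start with what you can read straight off the two partners. The left one carries a propyl group on C2. Next to C2 stands N3, with a formal positive charge, and S8 sits on N3 as the end atom, with a formal negative charge. The right one also carries a propyl group, here on C5, and N6 is the end atom of its cyano group. Now write the whole step down: `CCC[C:2]#[N+:3][S-:8].CCC[C:5]#[N:6]>>CCC[c:2]1[n:3][s:8][c:5](CCC)[n:6]1`. As drawn, from left to right, this step is a 1,3-dipolar cycloaddition of a nitrile sulfide to a cyano group. Which bonds must form? There are two, C2-N6 and S8-C5. The propyl groups stay on C2 and C5, and in the product C2, N3, S8, C5 and N6 make up a ring of five atoms.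

The saddle point and the minima on both sides of it were optimised at B3LYP-D3(BJ)/def2-SVP. Every other level you meet today is a single point on those same structures. So two questions are open. How high is the barrier at the level that located the saddle point? And how far does that number differ from level to level? Let us fix the convention: Energies are given in electronic energy at B3LYP-D3(BJ)/def2-SVP in the gas phase and a barrier is counted from the separated molecules, unless something else is named. At the geometry's own level, the calculation finds a 3.3 kcal/mol barrier at B3LYP-D3(BJ)/def2-SVP in the gas phase, in electronic energy, above the separated molecules.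

What do the single points say? The first one comes out with a 6.3 kcal/mol barrier at B3LYP-D3(BJ)/def2-TZVP//B3LYP-D3(BJ)/def2-SVP in the gas phase, in electronic energy, above the separated molecules. The second keeps the basis set of the geometry's own level and has a 6.7 kcal/mol barrier at ωB97X-D/def2-SVP//B3LYP-D3(BJ)/def2-SVP in the gas phase, in electronic energy, above the separated molecules. The third brings a 6.9 kcal/mol barrier at ωB97M-V/def2-TZVP//B3LYP-D3(BJ)/def2-SVP in the gas phase, in electronic energy, above the separated molecules. The fourth yields an 8.3 kcal/mol barrier at M06-2X/6-311+G(d,p)//B3LYP-D3(BJ)/def2-SVP in the gas phase, in electronic energy, above the separated molecules.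

Now the other end of the step, the product against the starting molecules. The geometry's own level has a -50.5 kcal/mol reaction energy at B3LYP-D3(BJ)/def2-SVP in the gas phase, in electronic energy, between the separate, relaxed molecules of the two sides. Take the single points in the same sequence, and you meet a -46.7 kcal/mol reaction energy at B3LYP-D3(BJ)/def2-TZVP//B3LYP-D3(BJ)/def2-SVP in the gas phase, in electronic energy, between the separate, relaxed molecules of the two sides. Next stands a -55.5 kcal/mol reaction energy at ωB97X-D/def2-SVP//B3LYP-D3(BJ)/def2-SVP in the gas phase, in electronic energy, between the separate, relaxed molecules of the two sides. Then you read a -54.3 kcal/mol reaction energy at ωB97M-V/def2-TZVP//B3LYP-D3(BJ)/def2-SVP in the gas phase, in electronic energy, between the separate, relaxed molecules of the two sides. The last entry is a -47.4 kcal/mol reaction energy at M06-2X/6-311+G(d,p)//B3LYP-D3(BJ)/def2-SVP in the gas phase, in electronic energy, between the separate, relaxed molecules of the two sides.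

So how far does each barrier lie from the one at the geometry's own level? Go through the four again, in the same sequence. To begin, with B3LYP-D3(BJ)/def2-SVP as the reference, B3LYP-D3(BJ)/def2-TZVP//B3LYP-D3(BJ)/def2-SVP gives a barrier, counted from the separated molecules, that is 3.0 kcal/mol higher, in electronic energy in the gas phase. Next, with B3LYP-D3(BJ)/def2-SVP as the reference, ωB97X-D/def2-SVP//B3LYP-D3(BJ)/def2-SVP gives a barrier, counted from the separated molecules, that is 3.4 kcal/mol higher, in electronic energy in the gas phase. Then, with B3LYP-D3(BJ)/def2-SVP as the reference, ωB97M-V/def2-TZVP//B3LYP-D3(BJ)/def2-SVP gives a barrier, counted from the separated molecules, that is 3.6 kcal/mol higher, in electronic energy in the gas phase. Finally, with B3LYP-D3(BJ)/def2-SVP as the reference, M06-2X/6-311+G(d,p)//B3LYP-D3(BJ)/def2-SVP gives a barrier, counted from the separated molecules, that is 5.0 kcal/mol higher, in electronic energy in the gas phase.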